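Only the drawing can be taken on trust at the start: `C=C/[C:6](OC(C)C)=[CH:2]\[CH:4]=[CH:7]/[CH3:1]>>C=C[C@H:6](OC(C)C)/[CH:2]=[CH:4]\[CH:7]=[CH2:1]`. C6 carries an isopropoxy group through its oxygen and a vinyl group, and it is doubly bonded to C2. C1 is the methyl carbon at the other end of the chain; it holds H1, and its neighbour is C7. Between C6 and C1 lie C2, C4 and C7, three carbons with one hydrogen each. What must change can be read off as well: H1-C1 breaks and H1-C6 forms, C2-C6 drops to a single bond, C7-C4 drops to a single bond, C4-C2 rises to a double bond and C1-C7 rises to a double bond. The step drawn here, read from left to right, is a [1,5]-sigmatropic hydrogen shift.

The drawing stops there. What has to be known next is how high the saddle point between these two structures lies, and a height is always a height at some level. Which level, then? The saddle point and the minima on both sides were optimised at B3LYP-D3(BJ)/def2-SVP, and each further level is a single point on those same structures. How much does the barrier differ from one level to another? And how much does the reaction energy differ?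

Before any number, the terms must be clear. Unless something else is named, barriers are counted from the reactant at its lowest located minimum and given in electronic energy, in the gas phase, at B3LYP-D3(BJ)/def2-SVP. The number to test is a barrier that comes to 42.8 kcal/mol above the reactant at its lowest located minimum, in electronic energy at B3LYP-D3(BJ)/def2-SVP in the gas phase. Changing the basis set alone brings a barrier that comes to 43.3 kcal/mol above the reactant at its lowest located minimum, in electronic energy at B3LYP-D3(BJ)/def2-TZVP//B3LYP-D3(BJ)/def2-SVP in the gas phase. Another functional on the first basis set yields a barrier that comes to 43.5 kcal/mol above the reactant at its lowest located minimum, in electronic energy at ωB97X-D/def2-SVP//B3LYP-D3(BJ)/def2-SVP in the gas phase. That same functional on the second basis set returns a barrier that comes to 44.2 kcal/mol above the reactant at its lowest located minimum, in electronic energy at ωB97X-D/def2-TZVP//B3LYP-D3(BJ)/def2-SVP in the gas phase. The remaining level, a third functional, arrives at a barrier that comes to 44.0 kcal/mol above the reactant at its lowest located minimum, in electronic energy at ωB97M-V/def2-TZVP//B3LYP-D3(BJ)/def2-SVP in the gas phase.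

Now the two ends of the step, in the same sequence. The starting entry here is a 14.2 kcal/mol reaction energy between the reactant and the product, each at its lowest located minimum, in electronic energy at B3LYP-D3(BJ)/def2-SVP in the gas phase. Its partner on the second basis set is a 12.4 kcal/mol reaction energy between the reactant and the product, each at its lowest located minimum, in electronic energy at B3LYP-D3(BJ)/def2-TZVP//B3LYP-D3(BJ)/def2-SVP in the gas phase. The second functional contributes a 12.6 kcal/mol reaction energy between the reactant and the product, each at its lowest located minimum, in electronic energy at ωB97X-D/def2-SVP//B3LYP-D3(BJ)/def2-SVP in the gas phase. On the second basis set, the calculation has an 11.0 kcal/mol reaction energy between the reactant and the product, each at its lowest located minimum, in electronic energy at ωB97X-D/def2-TZVP//B3LYP-D3(BJ)/def2-SVP in the gas phase. The third functional leaves a 9.9 kcal/mol reaction energy between the reactant and the product, each at its lowest located minimum, in electronic energy at ωB97M-V/def2-TZVP//B3LYP-D3(BJ)/def2-SVP in the gas phase.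

How large is each difference in the barrier, measured against the level of the geometry? Start with the basis set: with B3LYP-D3(BJ)/def2-SVP as the reference, B3LYP-D3(BJ)/def2-TZVP//B3LYP-D3(BJ)/def2-SVP moves the barrier, counted from the reactant at its lowest located minimum, by no more than 0.5 kcal/mol, in electronic energy in the gas phase: the two values count as about the same. Then the second functional, one basis set at a time: with B3LYP-D3(BJ)/def2-SVP as the reference, ωB97X-D/def2-SVP//B3LYP-D3(BJ)/def2-SVP moves the barrier, counted from the reactant at its lowest located minimum, by no more than 0.7 kcal/mol, in electronic energy in the gas phase: the two values count as about the same. Its other pairing is the next to check: with B3LYP-D3(BJ)/def2-SVP as the reference, ωB97X-D/def2-TZVP//B3LYP-D3(BJ)/def2-SVP gives a barrier, counted from the reactant at its lowest located minimum, that is 1.4 kcal/mol higher, in electronic energy in the gas phase. One level is still open: with B3LYP-D3(BJ)/def2-SVP as the reference, ωB97M-V/def2-TZVP//B3LYP-D3(BJ)/def2-SVP gives a barrier, counted from the reactant at its lowest located minimum, that is 1.2 kcal/mol higher, in electronic energy in the gas phase.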